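`CC(C)/[CH:2]=[S+:9]/[O-:1].Clc1cccc([CH:5]=[CH2:7])c1`

Two bonds have to form, C2-C5 and O1-C7. Meanwhile C2-S9 drops to a single bond and C5-C7 drops to a single bond, and the atoms O1, S9, C2, C5 and C7 end up in a ring of five. Drawn with its labels, the step of the 3-chlorophenyl member is `CC(C)/[CH:2]=[S+:9]/[O-:1].Clc1cccc([CH:5]=[CH2:7])c1>>CC(C)[C@@H:2]1[S:9][O:1][CH2:7][C@H:5]1c1cccc(Cl)c1`. The partner `CC(C)/C=[S+]/[O-]` is the same in both reactions. The one thing altered is the group on C5: a 3-chlorophenyl group in `[CH2:7]=[CH:5]c1cccc(Cl)c1`, a cyclobutyl group in `[CH2:7]=[CH:5]C1CCC1`. C5 gains a bond, and the group sits directly on it.

What has to be known? Does a change at C5 reach the barrier at all, and by how much? Does it touch only the bond at C5, or also O1-C7 at the other end of the alkene?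

Any answer needs a convention for the energies: the level is ωB97M-V/def2-TZVP//B3LYP-D3(BJ)/def2-SVP in the gas phase and the energies are given in electronic energy, unless something else is named; a barrier is counted from the separated molecules. On that footing, from the cyclobutyl member to the 3-chlorophenyl member the barrier in electronic energy above the separated molecules at ωB97M-V/def2-TZVP//B3LYP-D3(BJ)/def2-SVP in the gas phase goes down by 3.5 kcal/mol, from 22.2 kcal/mol to 18.7 kcal/mol.

A gap in barriers still leaves the transition states unexamined. How far has each one come? A word on terms is needed here: by bond order is meant the Wiberg bond order in the IAO basis, by charge the IAO charge, at B3LYP-D3(BJ)/def2-SVP. Along the path, the transition state is early in both members.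

The group stands on C5. The bond to ask about next is C2-C5. The two members are about the same in the share of its change in bond order that C2-C5 has made and the charge on C2, all at the transition state.

The question moves on to O1-C7, the bond at the other end of the alkene. In the calculation, the share of its change in bond order that O1-C7 has made at the transition state of the cyclobutyl member, 35%, is smaller than that at the transition state of the 3-chlorophenyl member, 41%. How do the two new bonds stand against each other in the cyclobutyl member? C2-C5 and O1-C7 are about equally far along at the transition state of the cyclobutyl member.

A sceptic also wants the charges on the atoms of O1-C7. The charge on O1 at the transition state of the cyclobutyl member, -0.70 e, is more negative than that at the transition state of the 3-chlorophenyl member, -0.67 e, and the charge on C7 at the transition state of the cyclobutyl member, -0.20 e, is more negative than that at the transition state of the 3-chlorophenyl member, -0.16 e. And on C5 itself, the atom carrying the group? The optimised structures show -0.19 e on C5 at the transition state of the 3-chlorophenyl member beside -0.17 e on C5 at the transition state of the cyclobutyl member.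

Where does the step end? The reaction energy in electronic energy between the separate, relaxed molecules of the two sides at ωB97M-V/def2-TZVP//B3LYP-D3(BJ)/def2-SVP in the gas phase for the cyclobutyl member, -36.3 kcal/mol, is lower than that for the 3-chlorophenyl member, -34.4 kcal/mol.

Does the gap in barriers hang on the energy method? The barrier in electronic energy above the separated molecules at B3LYP-D3(BJ)/def2-SVP in the gas phase for the cyclobutyl member, 11.1 kcal/mol, is higher than that for the 3-chlorophenyl member, 7.3 kcal/mol. Each member's transition state is the exo one; the endo paths are not compared here.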